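Start with the drawing, before any energy: `CCC[c:5]1[n:6][n:1][cH:3][n:4][n:7]1.C[C:9]#[CH:11]>>CCC[C@:5]12[N:6]=[N:1][C@H:3]([N:4]=[N:7]1)[CH:11]=[C:9]2C`. A propyl group sits on C5 of the six-membered ring of `CCC[c:5]1[n:6][n:1][cH:3][n:4][n:7]1`, and C3 of that ring carries a hydrogen. Four nitrogens complete the ring: N6 and N7 stand next to C5, N1 and N4 next to C3. In `[CH:11]#[C:9]C` a methyl group stands on C9, and C11 carries a hydrogen. Two bonds form, C5-C9 and C3-C11, which joins the carbon bearing the propyl group to the carbon bearing the methyl group. In the product as drawn, N6-N1 rises to a double bond, and N7-N4 does too, while C9-C11 drops from a triple to a double bond. As drawn, from left to right, this step is a Diels-Alder reaction of an azine with an alkyne.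

What has to be known before a barrier can be trusted as a number? First, where the geometry comes from. The saddle point and the minima on both sides were optimised at B3LYP-D3(BJ)/def2-SVP, and every other level here is a single point on those geometries. Second, what the number is counted from, and in what kind of energy. Unless something else is named, barriers are counted from the separated molecules and given in electronic energy, in the gas phase, at B3LYP-D3(BJ)/def2-SVP. That leaves the open questions: which way does each other level shift this barrier, and by how much?

What does M06-2X/6-311+G(d,p) do to the number? Set against B3LYP-D3(BJ)/def2-SVP, M06-2X/6-311+G(d,p)//B3LYP-D3(BJ)/def2-SVP raises the barrier, counted from the separated molecules, by 2.4 kcal/mol; both barriers are in electronic energy in the gas phase. What of M06-2X/def2-TZVP, with the same name in front and another basis set behind? Set against B3LYP-D3(BJ)/def2-SVP, M06-2X/def2-TZVP//B3LYP-D3(BJ)/def2-SVP raises the barrier, counted from the separated molecules, by 4.1 kcal/mol; both barriers are in electronic energy in the gas phase. Which way does PBE0-D3(BJ)/def2-SVP go? Set against B3LYP-D3(BJ)/def2-SVP, PBE0-D3(BJ)/def2-SVP//B3LYP-D3(BJ)/def2-SVP lowers the barrier, counted from the separated molecules, by 2.9 kcal/mol; both barriers are in electronic energy in the gas phase. Then ωB97X-D/6-311+G(d,p): what does it change? Set against B3LYP-D3(BJ)/def2-SVP, ωB97X-D/6-311+G(d,p)//B3LYP-D3(BJ)/def2-SVP raises the barrier, counted from the separated molecules, by 4.6 kcal/mol; both barriers are in electronic energy in the gas phase. And ωB97X-D/def2-SVP, the last one to ask about? Set against B3LYP-D3(BJ)/def2-SVP, ωB97X-D/def2-SVP//B3LYP-D3(BJ)/def2-SVP raises the barrier, counted from the separated molecules, by 3.6 kcal/mol; both barriers are in electronic energy in the gas phase.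

A shift is a difference, and a sceptic wants the values behind it. Here are the barriers themselves, in the same order of levels, with the geometry's own level at the head. On the geometries optimised at B3LYP-D3(BJ)/def2-SVP, the saddle point's and those of the minima on both sides, the barrier in electronic energy above the separated molecules in the gas phase comes to 14.8 kcal/mol at B3LYP-D3(BJ)/def2-SVP, 17.2 kcal/mol at M06-2X/6-311+G(d,p), 18.9 kcal/mol at M06-2X/def2-TZVP, 11.9 kcal/mol at PBE0-D3(BJ)/def2-SVP, 19.4 kcal/mol at ωB97X-D/6-311+G(d,p) and 18.4 kcal/mol at ωB97X-D/def2-SVP.

What about the two ends of the step, apart from the saddle point? Each level also gives an energy between the two sides, and the same check applies to it. For the geometry's own level the calculation has a -39.0 kcal/mol reaction energy at B3LYP-D3(BJ)/def2-SVP in the gas phase, in electronic energy, between the separate, relaxed molecules of the two sides. In the order used above, next come a -37.8 kcal/mol reaction energy at M06-2X/6-311+G(d,p)//B3LYP-D3(BJ)/def2-SVP in the gas phase, in electronic energy, between the separate, relaxed molecules of the two sides and a -35.6 kcal/mol reaction energy at M06-2X/def2-TZVP//B3LYP-D3(BJ)/def2-SVP in the gas phase, in electronic energy, between the separate, relaxed molecules of the two sides. The third entry in that order is a -48.1 kcal/mol reaction energy at PBE0-D3(BJ)/def2-SVP//B3LYP-D3(BJ)/def2-SVP in the gas phase, in electronic energy, between the separate, relaxed molecules of the two sides. The remaining pair is a -38.5 kcal/mol reaction energy at ωB97X-D/6-311+G(d,p)//B3LYP-D3(BJ)/def2-SVP in the gas phase, in electronic energy, between the separate, relaxed molecules of the two sides and a -41.3 kcal/mol reaction energy at ωB97X-D/def2-SVP//B3LYP-D3(BJ)/def2-SVP in the gas phase, in electronic energy, between the separate, relaxed molecules of the two sides.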